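For the reaction `C[C:4](C)=[N+:3]=[N-:2].C[C:9]#[C:1]C(F)F>>C[C:4]1(C)[N:3]=[N:2][C:1](C(F)F)=[C:9]1C`, which bonds change, and how high is the barrier of the step? Two methyl groups sit on C4, the carbon end of the diazo compound, whose chain runs from C4 through N3, which carries the formal positive charge, to N2, which carries the formal negative charge. In the alkyne, the triple bond joins C9 and C1: C9 bears a methyl group and C1 a difluoromethyl group. As drawn, from left to right, this step is a 1,3-dipolar cycloaddition of a diazo compound to an alkyne. Two bonds form, C4-C9 and N2-C1, and each links an end of the diazo chain to an end of the alkyne. C4-N3 drops to a single bond, and C9-C1 drops to a double bond. The product is a neutral five-membered ring of C4, N3, N2, C1 and C9, and C4 is now a saturated ring carbon. Barriers from the complex of the two partners, in electronic energy, in the gas phase, on geometries optimised at B3LYP-D3(BJ)/def2-SVP. This step's barrier is 15.7 kcal/mol at B3LYP-D3(BJ)/def2-SVP and 15.4 kcal/mol at B3LYP-D3(BJ)/def2-TZVP: it moves by -0.3 kcal/mol. The moves of 54 steps computed alike in its class have the median +0.7 kcal/mol; eight of ten of those steps lie between 0.0 kcal/mol and +1.2 kcal/mol: this step lies under the lower end of that span. The barrier at B3LYP-D3(BJ)/def2-TZVP of a next step computed alike is estimated by its barrier at B3LYP-D3(BJ)/def2-SVP with the class's median added, give or take 0.7 kcal/mol: the sum lay that near in eight of ten or more of the steps counted. Left as it stands, this step's 15.7 kcal/mol at B3LYP-D3(BJ)/def2-SVP lies 0.3 kcal/mol from its barrier at B3LYP-D3(BJ)/def2-TZVP; the sum with the median, 16.4 kcal/mol, is 1.0 kcal/mol off, outside the allowance; here the barrier at B3LYP-D3(BJ)/def2-SVP taken as it is lies nearer than the sum. This step is not among the 54 steps counted.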